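Which bonds does this step make and lose between its two molecules, and what sits at the reacting atoms? On the left stand `Br[c:1]1o[cH:9][cH:8][cH:7]1`, a five-membered furan ring with bromine on C1 and the ring oxygen between C1 and C9, and `O=C[C:2](Br)=[CH2:5]`, an aldehyde whose C2 carries bromine and the formyl group and is double-bonded to the methylene end C5. On the right stands `O=C[C@@:2]1(Br)[C@@:1]2(Br)O[C@H:9]([CH:8]=[CH:7]2)[CH2:5]1`. As drawn, from left to right, this step is a Diels-Alder reaction.

C1-C2 forms, joining the ring carbon that bears bromine to the alkene carbon that bears bromine and the formyl group. C9-C5 forms, joining the other carbon next to the ring oxygen to the methylene end. No bond breaks as drawn. C1-C7 drops to a single bond. C8-C9 drops to a single bond. C2-C5 drops to a single bond. C7-C8 rises to a double bond. The new six-membered ring runs through C1, C2, C5, C9, C8 and C7, and the oxygen bridges C1 and C9 across it. C1 and C2 carry no hydrogen, C9 carries one, and C5 carries two.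

A reaction energy is the difference between the separate, relaxed molecules of the two sides; both levels are run on one set of geometries, from B3LYP-D3(BJ)/def2-SVP; all energies are electronic energies in the gas phase. The reaction energy of this step is -11.5 kcal/mol at M06-2X/def2-TZVP, -16.0 kcal/mol at ωB97M-V/def2-TZVP: a shift of -4.5 kcal/mol. In this class, with 4,069 steps counted, the same change of level shifts the reaction energy by -2.7 kcal/mol in the median, by -4.1 kcal/mol to -1.8 kcal/mol in eight of ten; this step is among those counted and lies under that span. With a further step of this class in hand, the reaction energy at ωB97M-V/def2-TZVP is estimated as the one at M06-2X/def2-TZVP less 2.7 kcal/mol, usually to within 1.4 kcal/mol, as far as that span reaches from the median; it is the shift's spread that the margin measures: how near either level comes to the true value is another matter. On this step: -11.5 kcal/mol less 2.7 kcal/mol gives -14.2 kcal/mol; at ωB97M-V/def2-TZVP the calculation gives -16.0 kcal/mol, 1.8 kcal/mol away, outside the margin.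

How often such an estimate holds was counted on some computed cases of the class; for further cases it may hold less often.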